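Question: how high is the barrier when `[CH2:8]=[N+:9]=[N-:6]` adds to `CC(=O)O[C:1]1=[CH:3]CCC1`, and which of the possible numbers is meant?

Start from the drawn structures. C1 of the alkene carries the acetoxy oxygen and sits in a five-membered carbon ring. C3, its partner in the double bond, carries one hydrogen. In the other molecule C8 is a methylene end and N6 is the terminal nitrogen with the formal negative charge. C8-C3 forms and N6-C1 forms, and C3-C1 and C8-N9 each drop to a single bond. The product is `CC(=O)O[C@]12CCC[C@H]1CN=N2`, and the reacting atoms form a ring of five atoms at the transition state.

The forecaster reasoned that the dipole reacts through its occupied frontier orbital and would prefer an alkene poor in electrons. It thought that the oxygen on C1 would make the orbital match poor. The forecaster argued that the substituents around C1 should add to the cost, so the barrier was expected on the upper side for this class. For the reaction energy, the forecaster reasoned that two new sigma bonds should pay well for the pi bonds given up, but that lost conjugation with oxygen would offset a part.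

Now the numbers. As convention, what follows is electronic energy at ωB97M-V/def2-TZVP on geometries from B3LYP-D3(BJ)/def2-SVP in the gas phase wherever nothing else is named, with each barrier counted from the separated molecules. The saddle point stands at a 15.1 kcal/mol barrier in electronic energy above the separated molecules at ωB97M-V/def2-TZVP//B3LYP-D3(BJ)/def2-SVP in the gas phase. On the height: the blind forecast of 19.0 kcal/mol for the barrier in electronic energy above the separated molecules at ωB97M-V/def2-TZVP//B3LYP-D3(BJ)/def2-SVP in the gas phase came out 3.9 kcal/mol too high. The product side lies at a reaction energy in electronic energy between the separate, relaxed molecules of the two sides at ωB97M-V/def2-TZVP//B3LYP-D3(BJ)/def2-SVP in the gas phase that comes to -44.7 kcal/mol. The blind forecast of -30.0 kcal/mol for the reaction energy in electronic energy between the separate, relaxed molecules of the two sides at ωB97M-V/def2-TZVP//B3LYP-D3(BJ)/def2-SVP in the gas phase came out 14.7 kcal/mol too high.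

Next, the kind of energy. With vibrations included, going from electronic energy to electronic energy with zero-point energy at B3LYP-D3(BJ)/def2-SVP in the gas phase raises the barrier, counted from the separated molecules, by 1.9 kcal/mol. The enthalpy of activation is the difference in enthalpy between the transition state and the chosen starting point, thermal terms included. Here going from electronic energy to enthalpy at B3LYP-D3(BJ)/def2-SVP in the gas phase moves the barrier, counted from the separated molecules, by 0.9 kcal/mol, which counts as about the same. In free energy the same saddle point appears as a 29.5 kcal/mol barrier in free energy (harmonic, 1 atm) above the separated molecules at ωB97M-V/def2-TZVP//B3LYP-D3(BJ)/def2-SVP in the gas phase. Treating the low modes differently gives a 29.4 kcal/mol barrier in free energy (low modes after Grimme, 1 atm) above the separated molecules at ωB97M-V/def2-TZVP//B3LYP-D3(BJ)/def2-SVP in the gas phase. Changing the standard state leads to a 27.6 kcal/mol barrier in free energy (harmonic, 1 M) above the separated molecules at ωB97M-V/def2-TZVP//B3LYP-D3(BJ)/def2-SVP in the gas phase.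

Finally, the starting point of the count. The two partners form a complex, and from it the calculation has a 20.2 kcal/mol barrier in electronic energy above the complex of the two partners at ωB97M-V/def2-TZVP//B3LYP-D3(BJ)/def2-SVP in the gas phase.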